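`Fc1ccc([C:2]#[N+:5][O-:8])cc1.C[C:6](C)=[CH2:4]>>C[C:6]1(C)[O:8][N:5]=[C:2](c2ccc(F)cc2)[CH2:4]1`

`Fc1ccc([C:2]#[N+:5][O-:8])cc1.C[C:6](C=O)=[CH2:4]>>C[C@@:6]1(C=O)[O:8][N:5]=[C:2](c2ccc(F)cc2)[CH2:4]1`

Taken from left to right as drawn, the one reaction is a 1,3-dipolar cycloaddition of a nitrile oxide to an alkene and so is the other.

In both the methyl member and the formyl member, the left-hand side holds the same nitrile oxide: C2 bears a fluorophenyl ring and is triply bonded to N5, and N5, formally positive, is bonded to O8, formally negative. Beside it stands an alkene with a terminal methylene carbon, C4, doubly bonded to C6. The reaction drawn first is the methyl member, the one drawn second the formyl member. Each right-hand side is a single molecule with a ring of five atoms, running O8, N5, C2, C4, C6 and back to O8. Two bonds are new there in both members: C2-C4 and O8-C6. C4-C6 drops to a single bond, and C2-N5, triple on the left, is drawn double on the right; the formal charges on N5 and O8 are gone. No bond is drawn as broken outright. The one group that changes between the members sits on C6: the methyl member has two methyl groups there, and in the formyl member a formyl group takes the place of one of them. On the left-hand side that group is attached to an alkene carbon, and on the right-hand side to the ring carbon bonded to O8; on both sides it stands directly on an atom whose bonds change. In the formyl member's product, C6 bears four different groups and is drawn as one enantiomer.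

Either member's reaction energy is a difference between the separate, relaxed molecules of the two sides: right-hand side less left-hand side; two reaction energies within 1.0 kcal/mol of each other are too close to call; otherwise the more negative one is named as the lower; gas phase and electronic energy are common to the four reaction energies; the same structures, those optimised at B3LYP-D3(BJ)/def2-SVP, are used at both levels.

The methyl member's reaction energy at B3LYP-D3(BJ)/def2-SVP amounts to -46.2 kcal/mol, the formyl member's to -40.7 kcal/mol; the difference comes to 5.5 kcal/mol, and the lower value belongs to the methyl member.

Taken at B3LYP-D3(BJ)/def2-TZVP, the reaction energy is -41.3 kcal/mol in the methyl member's case and -35.9 kcal/mol in the formyl member's: a difference of 5.4 kcal/mol, and the methyl member lies lower.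

Run the formyl member's reaction forwards and the methyl member's backwards, on paper: the energy of that exchange is the formyl member's reaction energy less the methyl member's.

Between B3LYP-D3(BJ)/def2-SVP and B3LYP-D3(BJ)/def2-TZVP the shifts in reaction energy are +4.9 kcal/mol for the methyl member, +4.8 kcal/mol for the formyl member: the difference goes from +5.5 kcal/mol to +5.4 kcal/mol, a change of 0.1 kcal/mol.

For this class the count runs over 865 pairs, which draw on 961 reactions: signs aside, the median is 4.4 kcal/mol for a reaction energy's shift and 0.5 kcal/mol for a difference's change, and 0.9 kcal/mol bounds the change in eight pairs out of ten; 624 pairs can be ranked at B3LYP-D3(BJ)/def2-SVP, and at B3LYP-D3(BJ)/def2-TZVP the ranking is unchanged in 541, reversed in none and lost, as too close, in 83; this pair is part of that count.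

For one more pair from the class, take the difference as it stands at B3LYP-D3(BJ)/def2-SVP and use that value at B3LYP-D3(BJ)/def2-TZVP: eight pairs out of ten stay within 0.9 kcal/mol; the ranking is kept in 541 of 624 ranked pairs; for a single reaction energy the median shift is 4.4 kcal/mol, two times the difference's 0.5 kcal/mol or more; the accuracy of either level is not what these counts test.

Carried over unchanged, this pair's difference would be off by 0.1 kcal/mol, within the 0.9 kcal/mol allowed; the methyl member stays the lower member, at B3LYP-D3(BJ)/def2-SVP and at B3LYP-D3(BJ)/def2-TZVP.

How often such an estimate holds was counted on some computed cases of the class; for further cases it may hold less often.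

B3LYP-D3(BJ)/def2-TZVP puts the reaction energies too high: on the same geometries ωB97M-V/def2-TZVP gives -52.7 kcal/mol for the methyl member and -48.1 kcal/mol for the formyl member.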